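`C=[C:2]1[C:5](=O)[O:7][CH2:4]1>>C=[C:2]=[CH2:4].O=[C:5]=[O:7]`

Which has come furthest at the transition state: the bond from the ring oxygen to the ring methylene carbon, or the bond from the carbonyl carbon to the ring carbon that bears the methylene group outside the ring?

The starting material `C=[C:2]1[C:5](=O)[O:7][CH2:4]1` is a four-membered lactone with a methylene group outside the ring, next to the carbonyl carbon. As drawn it falls apart into allene, `C=[C:2]=[CH2:4]`, and carbon dioxide, `O=[C:5]=[O:7]`. Two ring bonds break, C5-C2 and C4-O7. For allene and carbon dioxide, where the path ends, the product molecules lie side by side in one complex.

In the order reactant end of the path, transition state, product end, the bonds that change have these Wiberg orders (IAO basis, at B3LYP-D3(BJ)/def2-SVP): C5-C2 0.97, 0.51, 0.00; C4-O7 0.92, 0.21, 0.00; C4-C2 1.00, 1.33, 1.97; C5-O7 1.02, 1.50, 1.94. For the two ring bonds of the lactone, among the bonds that form or break the one furthest along at the transition state is C4-O7, which breaks, at 77% of its change in bond order; the one least far along is C5-C2, which breaks, at 47%. The synchronicity at the transition state is 0.75: it is counted only over the bonds that form or break (C5-C2 and C4-O7), not over those that only change their order, and 1 would mean that all of them have gone through the same share of their change in bond order.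

In e, and once more in the order reactant end of the path, transition state, product end, the labelled atoms bear these IAO charges, at B3LYP-D3(BJ)/def2-SVP: C2 -0.07, -0.11, 0.04; C4 -0.05, -0.05, -0.34; O7 -0.36, -0.50, -0.34; C5 0.51, 0.59, 0.68. O7 is the ring oxygen of the lactone, placed between the carbonyl carbon C5 and the ring methylene carbon C4, and of the three places it is at the transition state that O7 is most negative: by 0.14 e against the reactant end of the path, by 0.16 e against the product end. Reactant end of the path, transition state, product end: in that order, the sum of the Wiberg orders of the changing bonds that end at one atom: O7 (C4-O7 and C5-O7): 1.94, 1.71, 1.94, the transition state's the lowest of the three. Of every 100 labelled atoms, in the steps computed for this set as this one was, that have two or more changing bonds and are more negative at the transition state than at either end of the path, the sum of these bonds' orders is lowest at the transition state, by 0.10 or more against both ends, in 95, neither lowest nor highest by that much in 5, and highest in 0; O7 is one of the 95 with the lowest sum at the transition state.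

For the opening of the lactone ring into allene and carbon dioxide the calculation gives a barrier in electronic energy above the minimum at the reactant end of the path at ωB97M-V/def2-TZVP//B3LYP-D3(BJ)/def2-SVP in the gas phase that comes to 53.6 kcal/mol.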